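Student: How high is the barrier of this step, and which number should I quote for it?

Tutor: Start with the drawing, before any energy: `CC[C:2]#[N+:5][O-:9].CO[C:4]#[C:1]C>>CC[c:2]1[n:5][o:9][c:1](C)[c:4]1OC`. An ethyl group sits on C2, which shares a triple bond with N5, and N5 carries O9, the negatively charged oxygen. On the other partner a methoxy group sits on C4 and a methyl group on C1, and these two carbons share a triple bond. The step drawn here, read from left to right, is a 1,3-dipolar cycloaddition of a nitrile oxide to an alkyne. Two bonds must form, C2-C4 and O9-C1, and at the transition state the reacting atoms form a ring of five atoms.

The forecaster reasoned that the methoxy group would push electron density into the triple bond. It reasoned that this would narrow the gap between the highest occupied orbital of the alkyne and the lowest unoccupied orbital of the dipole. The barrier should then come out a little under that of a plain alkyne. A good match of orbital coefficients was also expected to keep the barrier from climbing, but the forecaster was mistaken about the match: those orbitals have their larger coefficients on C1 of the alkyne and C2 of the dipole, and this step joins C2 to C4 instead. The forecaster expected the step to run downhill. It reasoned that two sigma bonds would replace two pi bonds, and that an aromatic ring would form.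

Now for the numbers. One saddle point carries several correct values, one for each kind of energy. Energies are given in electronic energy at ωB97M-V/def2-TZVP//B3LYP-D3(BJ)/def2-SVP in the gas phase and a barrier is counted from the separated molecules, unless something else is named. For this step the calculation gives a barrier that comes to 15.1 kcal/mol in electronic energy above the separated molecules at ωB97M-V/def2-TZVP//B3LYP-D3(BJ)/def2-SVP in the gas phase. The blind forecast of 12.0 kcal/mol for the barrier in electronic energy above the separated molecules at ωB97M-V/def2-TZVP//B3LYP-D3(BJ)/def2-SVP in the gas phase lies 3.1 kcal/mol under the calculated value.

Now we leave the bare electronic energy. Next in line comes a barrier that comes to 15.8 kcal/mol in electronic energy with zero-point energy above the separated molecules at ωB97M-V/def2-TZVP//B3LYP-D3(BJ)/def2-SVP in the gas phase. The following kind has a barrier that comes to 15.2 kcal/mol in enthalpy above the separated molecules at ωB97M-V/def2-TZVP//B3LYP-D3(BJ)/def2-SVP in the gas phase. Then the saddle point shows a barrier that comes to 29.2 kcal/mol in free energy (harmonic, 1 atm) above the separated molecules at ωB97M-V/def2-TZVP//B3LYP-D3(BJ)/def2-SVP in the gas phase.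

The treatment of low modes after Grimme gives each vibration an entropy between that of a harmonic oscillator and that of a free rotor, the softer the vibration the closer to the rotor, while zero-point energy and enthalpy stay harmonic. That treatment yields a barrier that comes to 29.1 kcal/mol in free energy (low modes after Grimme, 1 atm) above the separated molecules at ωB97M-V/def2-TZVP//B3LYP-D3(BJ)/def2-SVP in the gas phase.

The standard state comes last. The harmonic route ends at a barrier that comes to 27.3 kcal/mol in free energy (harmonic, 1 M) above the separated molecules at ωB97M-V/def2-TZVP//B3LYP-D3(BJ)/def2-SVP in the gas phase. The route after Grimme ends at a barrier that comes to 27.2 kcal/mol in free energy (low modes after Grimme, 1 M) above the separated molecules at ωB97M-V/def2-TZVP//B3LYP-D3(BJ)/def2-SVP in the gas phase.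

Where does the step lead? The product is `CCc1noc(C)c1OC`. The path has a -76.1 kcal/mol reaction energy in electronic energy between the minima at the two ends of the path at B3LYP-D3(BJ)/def2-SVP in the gas phase. It also has a -81.3 kcal/mol reaction energy in electronic energy between the minima at the two ends of the path at ωB97M-V/def2-TZVP//B3LYP-D3(BJ)/def2-SVP in the gas phase. The step shows a -87.8 kcal/mol reaction energy in electronic energy between the separate, relaxed molecules of the two sides at ωB97M-V/def2-TZVP//B3LYP-D3(BJ)/def2-SVP in the gas phase. The blind forecast of -70.0 kcal/mol for the reaction energy in electronic energy between the separate, relaxed molecules of the two sides at ωB97M-V/def2-TZVP//B3LYP-D3(BJ)/def2-SVP in the gas phase lies 17.8 kcal/mol over the calculated value.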